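The question is which bonds have to be made and broken between the labelled atoms of `COc1ccccc1[C:9]1=[CH:2][CH:3]=[CH:6][C@:5]1(C)[CH:1]=O>>COc1ccccc1[C:9]1=[C:5](C)[C@@H:6]([CH:1]=O)[CH:3]=[CH:2]1`, what those atoms carry, and what barrier the step has. The step drawn here, read from left to right, is a [1,5]-sigmatropic shift of an acyl group around a cyclopentadiene ring.

The bond to be made is C1-C6, and the bond to be broken is C1-C5. C1 is the carbon of a formyl group: it bears one hydrogen and a double bond to oxygen, and it keeps both through this step. The reactant `COc1ccccc1[C:9]1=[CH:2][CH:3]=[CH:6][C@:5]1(C)[CH:1]=O` is built on a ring of five carbons, C9, C2, C3, C6 and C5. Two double bonds stand in that ring, one between C9 and C2 and one between C3 and C6. C5 is the one ring carbon with four single bonds: it is joined to C6 and C9 in the ring, to a methyl group and to C1, and it is a stereocentre. C9 bears an aryl group, a benzene ring with a methoxy group on the carbon next to the point of attachment. C2, C3 and C6 each bear one hydrogen. C5 and C6 are ring neighbours, so C1 passes to the adjacent ring atom.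

The ring bonds change in the same step: C5-C9 rises to a double bond, C3-C2 rises to a double bond, C6-C3 drops to a single bond, and C2-C9 drops to a single bond. In the product `COc1ccccc1[C:9]1=[C:5](C)[C@@H:6]([CH:1]=O)[CH:3]=[CH:2]1`, C5 is a doubly bonded ring carbon that bears the methyl group, and C6 is the new stereocentre, bearing its hydrogen and the formyl group.

Gas phase, electronic energies, barriers from the reactant at its lowest located minimum; the geometries come from B3LYP-D3(BJ)/def2-SVP. The barrier of this step: 14.2 kcal/mol at B3LYP/def2-SVP; 15.4 kcal/mol at B3LYP-D3(BJ)/def2-SVP; the move, +1.2 kcal/mol. That move has a median of +0.4 kcal/mol in its class (136 steps computed alike) and runs from -0.3 kcal/mol to +1.2 kcal/mol in eight of ten: this step lies at the upper edge of that span. Between B3LYP/def2-SVP and B3LYP-D3(BJ)/def2-SVP the class's median move is small, +0.4 kcal/mol: on a next step of this class computed alike it is the allowance that counts: 0.8 kcal/mol around the barrier at B3LYP/def2-SVP with the median added, as in eight of ten or more of these steps. For this step the sum is 14.6 kcal/mol and the barrier at B3LYP-D3(BJ)/def2-SVP 15.4 kcal/mol: 0.8 kcal/mol apart, within the allowance; without the median added the miss is 1.2 kcal/mol; this step is one of the 136 steps counted.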